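`[N-:7]=[N+:9]=[O:1].CC(=O)N[CH:3]=[CH2:8]`

O1-C8 and N7-C3 are the two bonds to make in `[N-:7]=[N+:9]=[O:1].CC(=O)N[CH:3]=[CH2:8]>>CC(=O)N[C@@H:3]1[N:7]=[N:9][O:1][CH2:8]1`. The step drawn here, read from left to right, is a 1,3-dipolar cycloaddition of nitrous oxide to an alkene. Nothing has to break outright: O1-N9 drops to a single bond, and C8-C3 drops to a single bond. On the left stands nitrous oxide, a chain of three atoms with N9 in the middle, a formal positive charge on N9, a formal negative charge on N7 and O1 at the other end. Beside it is an acetamide with a vinyl group on its nitrogen. C3 is the alkene carbon bonded to that nitrogen and carries one hydrogen; C8 is the methylene end. On the right stands a single neutral molecule with a five-membered ring made of C3, N7, N9, O1 and C8, with a double bond between N7 and N9. C3 now bears the acetamide nitrogen and one hydrogen, and is drawn with a defined configuration. Electronic energies in the gas phase are used throughout; by reaction energy is meant the difference between the separate, relaxed molecules of the two sides; the geometries come from B3LYP-D3(BJ)/def2-SVP and stay the same at both levels. For this step the calculation gives a reaction energy of 0.8 kcal/mol at B3LYP/def2-SVP and of -2.9 kcal/mol at B3LYP-D3(BJ)/def2-SVP; the shift is -3.7 kcal/mol; the reaction energy's sign turns between the two levels. Over 284 counted steps of this class, the shift has a median of -5.0 kcal/mol, eight of ten from -6.1 kcal/mol to -4.0 kcal/mol; this step, one of those counted, lies over that span. As to a further step of the class, take 5.0 kcal/mol off its reaction energy at B3LYP/def2-SVP to estimate the one at B3LYP-D3(BJ)/def2-SVP, give or take 1.1 kcal/mol, that span's farthest reach from its median; the margin is on the shift between the two levels alone, not on how accurate either level is. Applied to this step, the rule turns 0.8 kcal/mol into -4.2 kcal/mol (less 5.0 kcal/mol); the calculation at B3LYP-D3(BJ)/def2-SVP has -2.9 kcal/mol, a gap of 1.3 kcal/mol, outside the margin; taken over unchanged, the value at B3LYP/def2-SVP would lie 3.7 kcal/mol from the one at B3LYP-D3(BJ)/def2-SVP.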